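How high is the barrier for this step? Begin with the drawing, and keep that question in mind until the end.

`CCc1[nH]c2nc(Sc3cccnc3)nc(OC)c2c1[CH:6]=[O:1].[RuH2:5]<-1<-2(<-[C-]#[O+])<-[P](C(C)C)(CC[NH:3]2CC[P]1(C(C)C)C(C)C)C(C)C>>CCc1[nH]c2nc(Sc3cccnc3)nc(OC)c2c1[CH2:6][O-:1].[RuH+:5]<-1<-2(<-[C-]#[O+])<-[NH:3](CC[P]2(C(C)C)C(C)C)CC[P]1(C(C)C)C(C)C`

The step is the shift of a hydride from a pincer complex of ruthenium to a carbonyl group, as far as the ion pair. In the first molecule you find an aldehyde, with C6 and O1 as its carbonyl group, attached to a pyrrole ring fused to a pyrimidine ring; ethyl, methoxy and pyridylthio groups sit on those rings. The source of energies and structures is OrbMol v2, which is a neural network potential. At the start the two drawn molecules lie together as a single complex.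

What sits on the metal? In the starting complex Ru5 holds carbon monoxide and an amine pincer with two diisopropylphosphino arms. Beside H5, Ru5 carries a second hydride, and N3, at the centre of the pincer, carries H3.

Which atoms move? By the drawing, C6-H5 forms, and Ru5-H5 breaks. In the final form, C6 carries the former H5, O1 and the pyrrole ring, O1 has the negative charge, and Ru5 has the positive one.

The drawing leaves you two questions. What becomes of H3, and does H5 leave the metal entirely? H3 stays on N3, and at the end it holds O1 in an ion pair, and its own move was not followed. At the end H5 still bridges to Ru5, though the drawing shows no bond.

What about the geometry before and after the step? No bond lengths are given for the start and the end, as too few were checked.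

And what does the saddle point look like? Begin with the travelling hydride. C6-H5 is 1.62 Å at the saddle, and at the saddle point Ru5-H5 reads 1.75 Å. The angle Ru5-H5-C6 measures 143° at the saddle point. Now turn to the carbonyl group. O1-C6 is 1.26 Å at the saddle point. Next, look at the amine and its partner. O1···H3 stands at 1.82 Å at the transition state, and N3-H3 is 1.03 Å at the transition state. At the saddle point the angle N3-H3-O1 comes to 157°. Ru5-N3 is 2.18 Å at the saddle.

Now for the energies. OrbMol v2 was fitted to ωB97M-V/def2-TZVPD; a small network taught at this level on like steps corrected the electronic energies. The electronic energies contain no zero-point energy, while a hydrogen moves in this step. Counting starts at the first minimum, in gas-phase electronic energy. Back to the opening question: the step carries a 7.4 kcal/mol barrier. A single conformer and arrangement of the partners was followed, and a lower one is not ruled out. Counted from the start, the final form is 3.9 kcal/mol higher, and that leaves you with 3.5 kcal/mol for the reverse step.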